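Here is today's step, so look at it closely: `CC(=O)/[CH:7]=[N+:8](\C)[CH2-:5].CO[CH:9]=[CH2:1]>>CO[C@H:9]1[CH2:5][N:8](C)[C@H:7](C(C)=O)[CH2:1]1`. The forecaster thought of the acetyl group on C7 straight away: it should pull electron density out of the ylide and make C7 the electrophilic end, a polarity that is probably mistaken, since the acetyl group stabilises negative charge on C7 and favours it as the nucleophilic end. On the forecaster's premise, the bare methylene end C5 would stay carbanion-like and nucleophilic, though it is probably the iminium-like, electrophilic end.

What have you got on the board? As drawn, from left to right, this step is a 1,3-dipolar cycloaddition of an azomethine ylide to an alkene. To keep the names straight, partner A is `[CH2-:5]/[N+:8](C)=[CH:7]/C(C)=O`, which bears C5, C7 and N8, and partner B is `[CH2:1]=[CH:9]OC`, which bears C1 and C9. The product is a five-membered ring that holds one nitrogen. Two bonds form, C7-C1 and C5-C9, and both C1-C9 and C7-N8 drop to single bonds. The acetyl group stays on C7 and the methoxy group stays on C9.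

What about the alkene, seen from the structures alone? The methoxy group on C9 should push electron density onto C1 and make C1 the nucleophilic end. The forecaster reasoned, from the earlier premise about the ylide, that pairing C7 with C1 would match an electrophilic carbon with a nucleophilic one. C7-C1 should therefore be short at the transition state. On the same view, C5-C9 would join two electron-rich positions and should stay long, though here the forecaster was mistaken about C9, which is the electron-poorer end of the alkene. Now the height of the barrier. An electron-rich alkene and an acyl-stabilised ylide should be less than the best matched pair, since the acetyl group would lower the donor ability of the ylide. The forecaster inferred a figure for the barrier from that pairing. The forecaster pictured an early transition state.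

Now you can open the calculation. The saddle point, of exo shape and with the acetyl carbonyl group s-cis to the reacting C7-N8 double bond, carries a single imaginary frequency of 413i cm-1, and the path has a single stage. Of the stretching of the two forming bonds in the imaginary mode, C7-C1 makes up 40%.

How long is C7-C1 at that point? The optimised structure has a C7-C1 distance of 2.35 Å at the transition state. The forecast of 2.15 Å for C7-C1 is 0.20 Å shorter than the calculated value. And the other new bond? Here the saddle point shows a C5-C9 distance of 2.29 Å. The forecast of 2.60 Å for C5-C9 is 0.31 Å longer than the calculated value. For scale, keep in mind that the path ends with a C7-C1 distance of 1.55 Å at the product end of the path and a C5-C9 distance of 1.57 Å.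

How far have the bonds come, then? You need one definition here: by bond order is meant the Wiberg bond order in the IAO basis, by charge the IAO charge, at B3LYP-D3(BJ)/def2-SVP. The two new bonds stand at C7-C1 with a bond order of 0.30 at the transition state and C5-C9 with a bond order of 0.34. At the transition state, C5-C9 and C7-C1 are about equally far along. The two forming bonds have made 32% of their change in bond order on average at the transition state. The blind forecast that the transition state would be early holds: this is an early transition state.

What is happening in the rest of the frame? Two of the remaining bonds of the ring carry C1-C9 with a bond order of 1.53 at the transition state and C5-N8 with a bond order of 1.33. And where does the charge go? Partner A has given up 0.05 e of charge at the transition state, and partner B has taken up 0.05 e of charge at the transition state. Which pair of frontier orbitals lies closer? The gap from the HOMO of partner B to the LUMO of partner A at B3LYP-D3(BJ)/def2-SVP, 4.7 eV, is smaller than the gap from the HOMO of partner A to the LUMO of partner B at B3LYP-D3(BJ)/def2-SVP, 5.9 eV.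

Now for the energies, and you should fix the convention before you read any of them. Unless the sentence names something else, read every energy as electronic energy at ωB97M-V/def2-TZVP on geometries from B3LYP-D3(BJ)/def2-SVP in the gas phase and every barrier as measured from the separated molecules. What does it cost to bring the two partners into the shape of the saddle point, and what comes back once they interact? Here is the breakdown: the 11.2 kcal/mol of electronic energy to distort partner A, the 10.4 kcal/mol of electronic energy to distort partner B and the electronic interaction energy of -16.1 kcal/mol between them add up to the barrier of 5.5 kcal/mol in electronic energy above the separated molecules at B3LYP-D3(BJ)/def2-SVP in the gas phase. Over the whole step, from one side of the arrow to the other, the calculation has a reaction energy that comes to -55.5 kcal/mol in electronic energy between the separate, relaxed molecules of the two sides at ωB97M-V/def2-TZVP//B3LYP-D3(BJ)/def2-SVP in the gas phase.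

How high is the barrier itself, then? With the saddle point and the minima on both sides kept as optimised at B3LYP-D3(BJ)/def2-SVP, the barrier in electronic energy above the separated molecules in the gas phase comes to 5.5 kcal/mol at B3LYP-D3(BJ)/def2-SVP, 12.8 kcal/mol at B3LYP/6-31G(d), 7.5 kcal/mol at M06-2X/6-311+G(d,p), 10.2 kcal/mol at ωB97X-D/def2-TZVP and 8.7 kcal/mol at ωB97M-V/def2-TZVP. The blind forecast of 11.0 kcal/mol for the barrier in electronic energy above the separated molecules at ωB97M-V/def2-TZVP//B3LYP-D3(BJ)/def2-SVP in the gas phase lies 2.3 kcal/mol over the calculated value.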